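`[N-:2]=[N+:5]=[O:8].C/[CH:9]=[CH:4]/CC#N>>C[C@H:9]1[N:2]=[N:5][O:8][C@@H:4]1CC#N`

`[N-:2]=[N+:5]=[O:8].CC(C)(C)O/[CH:4]=[CH:9]/C>>CC(C)(C)O[C@@H:4]1[O:8][N:5]=[N:2][C@H:9]1C`

One class holds both reactions shown: taken from left to right as drawn, either one is a 1,3-dipolar cycloaddition of nitrous oxide to an alkene.

One thing separates the two drawings: the group on C4. The cyanomethyl member has a cyanomethyl group there, bonded to C4 through its methylene carbon, which carries the cyano group. The tert-butoxy member has a tert-butoxy group there, bonded to C4 through its oxygen, which carries the tert-butyl group. On the left-hand side of each reaction stand two separate molecules: nitrous oxide, the chain N2, N5, O8, and the alkene, whose double bond runs between C4 and C9. On the right-hand side stands one molecule, built on a ring of five atoms: C4, C9, N2, N5 and O8. Two bonds are new there, the same two in both members: O8-C4 forms, and N2-C9 forms. C4-C9 drops to a single bond, and O8-N5 drops to a single bond. The formal charges on N2 and N5 are gone from the right-hand side. On both sides the changed group sits directly on C4, one of the atoms whose bonds change: an alkene carbon on the left, a ring carbon bonded to O8 on the right.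

Only the level changes; the reaction energies stay electronic and in the gas phase; reactants and products keep the structures optimised at B3LYP-D3(BJ)/def2-SVP, at whichever level their energy is computed; right-hand side less left-hand side, taken between the separate, relaxed molecules of the two sides: that is either member's reaction energy; reaction energies are ranked with their signs, the more negative being the lower, and not ranked at 1.0 kcal/mol or less apart.

The reaction energies at B3LYP-D3(BJ)/def2-SVP are -8.5 kcal/mol (the cyanomethyl member) and -13.2 kcal/mol (the tert-butoxy member), so that the tert-butoxy member lies 4.7 kcal/mol lower.

The cyanomethyl member's reaction energy at B3LYP-D3(BJ)/def2-TZVP amounts to -5.1 kcal/mol, the tert-butoxy member's to -9.4 kcal/mol; the two differ by 4.3 kcal/mol, with the tert-butoxy member the lower.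

The difference, the tert-butoxy member's reaction energy less the cyanomethyl member's, is itself a reaction energy: that of a formal exchange, the tert-butoxy member's reaction run forwards and the cyanomethyl member's run backwards.

From B3LYP-D3(BJ)/def2-SVP to B3LYP-D3(BJ)/def2-TZVP, +3.4 kcal/mol is the shift of the cyanomethyl member's reaction energy and +3.8 kcal/mol that of the tert-butoxy member's: the difference goes from -4.7 kcal/mol to -4.3 kcal/mol, a change of 0.4 kcal/mol.

For this class the count runs over 245 pairs, which draw on 216 reactions: 0.4 kcal/mol is the median size of a difference's change, 3.9 kcal/mol that of a reaction energy's shift; in eight pairs out of ten the change is 0.8 kcal/mol or less; ranking is possible at B3LYP-D3(BJ)/def2-SVP for 179 pairs: at B3LYP-D3(BJ)/def2-TZVP the ranking comes out the same in 162, opposite in none, too close to call in 17; this pair is one of the pairs counted for the class.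

For a pair of the class that was not counted, the difference at B3LYP-D3(BJ)/def2-SVP serves as the estimate at B3LYP-D3(BJ)/def2-TZVP, to within 0.8 kcal/mol eight times out of ten; in 162 of the 179 ranked pairs the lower member stays the same; one reaction energy alone shifts by 3.9 kcal/mol in the median, at least double the 0.4 kcal/mol of a difference; the 0.8 kcal/mol reflects how the differences scatter, not how accurate either level is.

In this pair the difference changes by 0.4 kcal/mol, within the rule's 0.8 kcal/mol; the ranking is the same both times: the tert-butoxy member lies lower at B3LYP-D3(BJ)/def2-SVP and at B3LYP-D3(BJ)/def2-TZVP.

How often such an estimate holds was counted on some computed cases of the class; for further cases it may hold less often.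

The reaction energies are better taken from ωB97M-V/def2-TZVP, which on the same geometries gives -13.2 kcal/mol for the cyanomethyl member and -18.6 kcal/mol for the tert-butoxy member.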